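`COC(=O)c1ccc(/[N:5]=[CH:7]/[CH:6]=[CH:9]\[CH3:2])cc1>>COC(=O)c1ccc([NH:5]/[CH:7]=[CH:6]\[CH:9]=[CH2:2])cc1`

`Cc1ccc(/[N:5]=[CH:7]/[CH:6]=[CH:9]\[CH3:2])cc1>>Cc1ccc([NH:5]/[CH:7]=[CH:6]\[CH:9]=[CH2:2])cc1`

Each of the two reactions drawn here, read from left to right, is a [1,5] sigmatropic shift of hydrogen from a methyl group, cis to the imine carbon and facing the lone pair of nitrogen, to the nitrogen of a 1-azadiene, giving a dienamine.

Same in both: a five-atom chain of N5, C7, C6, C9 and C2, with a para-substituted benzene ring on N5. N5 is double-bonded to C7, C7 is singly bonded to C6, C6 is double-bonded to C9, and C9 carries the methyl carbon C2. H2 is one of the three hydrogens on C2. One list of bond changes covers the 4-(methoxycarbonyl)phenyl member and the 4-methylphenyl member. H2-C2 breaks and H2-N5 forms. In the same step, C7-N5 drops to a single bond, C6-C7 rises to a double bond, C9-C6 drops to a single bond, and C2-C9 rises to a double bond. Each product has N5 bonded to the former H2, the ring and C7, and its chain has double bonds at C6-C7 and C2-C9, ending in a methylene at C2.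

The one change is the group on the ring: a methoxycarbonyl group, which is an ester, in the 4-(methoxycarbonyl)phenyl member, and a methyl group in the 4-methylphenyl member. Note for later: this ring methyl is separate from the reacting methyl at C2. The group stands on the ring carbon para to the one bonded to N5. N5 gains a bond, and the group is further off, across the ring. It keeps all its bonds from reactant to product.

One set of geometries, from B3LYP-D3(BJ)/def2-SVP, serves both levels; every barrier below is an electronic energy in the gas phase; which barrier is the lower is said only for gaps over 1.0 kcal/mol; either member's barrier starts from the reactant at its lowest located minimum.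

At B3LYP-D3(BJ)/def2-SVP the calculation gives 25.8 kcal/mol for the 4-(methoxycarbonyl)phenyl member and 25.3 kcal/mol for the 4-methylphenyl member; with 0.5 kcal/mol between the two, the barriers are too close to call.

At ωB97M-V/def2-TZVP, the 4-(methoxycarbonyl)phenyl member has a barrier of 30.5 kcal/mol and the 4-methylphenyl member one of 28.7 kcal/mol; between the two lies a gap of 1.8 kcal/mol, the 4-methylphenyl member being the lower.

From B3LYP-D3(BJ)/def2-SVP to ωB97M-V/def2-TZVP the 4-(methoxycarbonyl)phenyl member's barrier moves by +4.7 kcal/mol and the 4-methylphenyl member's by +3.4 kcal/mol; taken as the 4-methylphenyl member's barrier less the 4-(methoxycarbonyl)phenyl member's, the gap is -0.5 kcal/mol at B3LYP-D3(BJ)/def2-SVP and -1.8 kcal/mol at ωB97M-V/def2-TZVP, a move of 1.3 kcal/mol.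

Over 97 counted pairs, made of 87 reactions of this class, 3.9 kcal/mol is the median size of a barrier's move and 0.3 kcal/mol that of a gap's; eight of ten gaps move by 0.8 kcal/mol or less; the order that is called at B3LYP-D3(BJ)/def2-SVP, in 61 pairs, stands at ωB97M-V/def2-TZVP in 56, is turned round in none and is too close to call in 5; the count takes in this pair too.

With a further pair of the class in view, what the gap is at B3LYP-D3(BJ)/def2-SVP serves as the estimate at ωB97M-V/def2-TZVP, and eight of ten stay within 0.8 kcal/mol of that; against a gap's 0.3 kcal/mol, a barrier's own median move is 3.9 kcal/mol: twice as much or more; these numbers are on the change of level alone, not on how true either level is.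

The gap of this pair moves by 1.3 kcal/mol, which lies beyond the 0.8 kcal/mol that covers eight cases of ten; and an order that cannot be called at B3LYP-D3(BJ)/def2-SVP is called at ωB97M-V/def2-TZVP: the lower barrier is the 4-methylphenyl member's.

How often such an estimate holds was counted on some computed cases of the class; for further cases it may hold less often.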